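In the step `COC(=O)Cc1ccc(-[c:5]2[n:1][n:2][n:8](C)[n:6]2)o1>>COC(=O)Cc1ccc([C:5]#[N+:6][N-:8]C)o1.[N:1]#[N:2]`, two bonds break, C5-N1 and N8-N2, and no bond is drawn as forming. The reactant carries a ring of C5, N1, N2, N8 and N6, with the methyl group on N8 and the furan ring on C5; that furan ring bears a side chain ending in the methyl ester group. With C5-N1 and N8-N2 broken, N1 and N2 leave as a separate molecule, drawn with a triple bond between them, and a chain remains that runs from C5 through N6 to N8. In the product, C5-N6 is drawn as a triple bond, N6 carries the positive formal charge, N8 carries the negative one, and the methyl group stays on N8.

The step drawn here, read from left to right, is a loss of dinitrogen from a 2,5-disubstituted tetrazole to a nitrile imine.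

Two questions are open. How high is the saddle point that separates these two ends? And when a discussion quotes "the barrier" of this one saddle point, which number does it mean, given that both the kind of energy and the starting point of the count are choices?

The discussion needs a convention: the level is ωB97M-V/def2-TZVP//B3LYP-D3(BJ)/def2-SVP in the gas phase and the energies are given in electronic energy, unless something else is named; a barrier is counted from the reactant at its lowest located minimum. On that footing, the step has a barrier of 52.0 kcal/mol in electronic energy above the reactant at its lowest located minimum at ωB97M-V/def2-TZVP//B3LYP-D3(BJ)/def2-SVP in the gas phase.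

This bare electronic energy is the bottom rung of a ladder of kinds of energy. The next rung is the zero-point correction, and it gives a barrier of 48.5 kcal/mol in electronic energy with zero-point energy above the reactant at its lowest located minimum at ωB97M-V/def2-TZVP//B3LYP-D3(BJ)/def2-SVP in the gas phase. The following rung is enthalpy, where the calculation finds a barrier of 49.1 kcal/mol in enthalpy above the reactant at its lowest located minimum at ωB97M-V/def2-TZVP//B3LYP-D3(BJ)/def2-SVP in the gas phase. Seen as a shift, going from electronic energy to enthalpy at B3LYP-D3(BJ)/def2-SVP in the gas phase lowers the barrier, counted from the reactant at its lowest located minimum, by 2.9 kcal/mol.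

The free energy of activation is the free-energy difference between the saddle point and the reactant, each taken in a stated standard state. The harmonic treatment yields a barrier of 47.6 kcal/mol in free energy (harmonic, 1 atm) above the reactant at its lowest located minimum at ωB97M-V/def2-TZVP//B3LYP-D3(BJ)/def2-SVP in the gas phase. The treatment of the low modes comes next, with a barrier of 47.9 kcal/mol in free energy (low modes after Grimme, 1 atm) above the reactant at its lowest located minimum at ωB97M-V/def2-TZVP//B3LYP-D3(BJ)/def2-SVP in the gas phase. The last choice on this ladder is the standard state. The harmonic route then arrives at a barrier of 47.6 kcal/mol in free energy (harmonic, 1 M) above the reactant at its lowest located minimum at ωB97M-V/def2-TZVP//B3LYP-D3(BJ)/def2-SVP in the gas phase, and the low-mode route arrives at a barrier of 47.9 kcal/mol in free energy (low modes after Grimme, 1 M) above the reactant at its lowest located minimum at ωB97M-V/def2-TZVP//B3LYP-D3(BJ)/def2-SVP in the gas phase.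

From where is the barrier counted? All the numbers so far start from the reactant at its lowest located minimum. The minimum at the reactant end of the path is a starting point of its own, and from there the step has a barrier of 51.3 kcal/mol in electronic energy above the minimum at the reactant end of the path at ωB97M-V/def2-TZVP//B3LYP-D3(BJ)/def2-SVP in the gas phase.

Where does the step lead? The step shows a reaction energy of 21.5 kcal/mol in electronic energy between the minima at the two ends of the path at B3LYP-D3(BJ)/def2-SVP in the gas phase. It also has a reaction energy of 23.7 kcal/mol in electronic energy between the minima at the two ends of the path at ωB97M-V/def2-TZVP//B3LYP-D3(BJ)/def2-SVP in the gas phase.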